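What is bonded to what on each side of this step, and what margin do I keep on a further step like it?

Take the groups at the reacting atoms as they are drawn in `C[C:2]#[N+:8][CH2-:5].COC(=O)[C:7]#[N:1]>>COC(=O)[C:7]1=[N:1][CH2:5][N:8]=[C:2]1C`: a methyl group sits on C2, two hydrogens sit on C5, and an ester group sits on C7. As drawn, from left to right, this step is a 1,3-dipolar cycloaddition of a nitrile ylide to a nitrile.

Two molecules stand on the left. One is the nitrile ylide `[CH2-:5][N+:8]#[C:2]C`. In it, C2 is triply bonded to N8, N8 carries a formal positive charge, and C5, the methylene carbon bonded to N8, carries a formal negative charge. The other is the nitrile `COC(=O)[C:7]#[N:1]`, in which C7 is triply bonded to N1 and singly bonded to the carbonyl carbon of the ester group.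

One molecule stands on the right, `COC(=O)[C:7]1=[N:1][CH2:5][N:8]=[C:2]1C`, and it has no formal charges. It contains a five-membered ring of three carbon atoms and two nitrogen atoms. Two bonds form: C2-C7 joins the two carbons that bear the methyl and ester groups, and C5-N1 joins the methylene carbon to the nitrile nitrogen. As drawn, no bond breaks. C7-N1 is a triple bond on the left and a double bond on the right, and N8 is doubly bonded to C2 in the ring.

All energies are electronic energies in the gas phase; each reaction energy is taken between the separate, relaxed molecules of the two sides; the two levels differ in how the energy is computed, not in the structures: the geometries are those of B3LYP-D3(BJ)/def2-SVP. For this step the calculation gives a reaction energy of -69.7 kcal/mol at M06-2X/def2-TZVP and of -72.9 kcal/mol at ωB97M-V/def2-TZVP: a shift of -3.2 kcal/mol. In this class, with 39 steps counted, the shift has its median at -3.8 kcal/mol; -4.1 kcal/mol to -3.3 kcal/mol holds eight of ten; among those counted, this step lies over that span. Given a further step of the class, the class's rule gives that step's reaction energy at ωB97M-V/def2-TZVP as the one at M06-2X/def2-TZVP less 3.8 kcal/mol, with a margin of 0.5 kcal/mol, that span's farthest reach from its median; the margin tells how well the one level can stand in for the other in this class, not how accurate either is. Worked on this step, -69.7 kcal/mol less 3.8 kcal/mol makes -73.5 kcal/mol; the value computed at ωB97M-V/def2-TZVP is -72.9 kcal/mol, 0.6 kcal/mol away, outside the margin.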